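`C[C:5](=[CH2:6])[C:4](c1cccc([N+](=O)[O-])c1)=[N+:1]=[N-:2]`

Notes to self on the diazo step, structures before anything else. In the left-hand molecule, C4 is the busy centre: it carries an aryl ring with a nitro group meta to the attachment point, it is double-bonded to N1, and it is single-bonded to C5. N1 and N2 form the diazo unit, with a formal plus on N1 and a formal minus on the terminal N2. Next door, C5 holds a methyl group and is double-bonded to C6, a methylene end. Read along the chain and the atoms run C6, C5, C4, N1, N2, with C6 and N2 at the two open ends.

The reaction as drawn: `C[C:5](=[CH2:6])[C:4](c1cccc([N+](=O)[O-])c1)=[N+:1]=[N-:2]>>C[C:5]1=[C:4](c2cccc([N+](=O)[O-])c2)[N:1]=[N:2][CH2:6]1`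

As drawn, from left to right, this step is a 1,5-electrocyclisation of a vinyldiazo compound to a 3H-pyrazole.

The right-hand structure has a five-membered ring. In it, the methyl group stays on C5 and the aryl ring stays on C4. C6 is now a ring methylene, bonded to N2. N1 and N2 carry no formal charge on this side. Reading the drawing bond by bond, C6-N2 forms and closes the ring, C5-C4 rises to a double bond, and C6-C5 and C4-N1 each drop to a single bond.

Ground rules for everything below: barriers are counted from the minimum at the reactant end of the path; unless something else is named they are given in electronic energy, in the gas phase, at B3LYP-D3(BJ)/def2-SVP. For the bonds, the bond orders are of Wiberg's kind, in the IAO basis and the charges are IAO charges.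

Now follow the path, with an eye on C6 and N2, the two atoms of the new bond. Once 4% of the stretch of the path in which the bonds change lies behind, the electronic energy at B3LYP-D3(BJ)/def2-SVP in the gas phase has come to 11.4 kcal/mol above the minimum at the reactant end of the path; C6-N2 measures 2.63 Å (bond order 0.10).

Where does the transition state lie? 44% of the stretch of the path in which the bonds change lies before the transition state.

How high is that saddle point? The calculation gives a 22.3 kcal/mol barrier at B3LYP-D3(BJ)/def2-SVP in the gas phase, in electronic energy, above the minimum at the reactant end of the path. Right beside it stands a 23.8 kcal/mol barrier at ωB97M-V/def2-TZVP//B3LYP-D3(BJ)/def2-SVP in the gas phase, in electronic energy, above the minimum at the reactant end of the path.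

How far has the new bond between C6 and N2 come at the saddle point? Early or late is judged here by the bond order: the forming bond has come 38% of its way at the transition state (early under 40%, late over 60%), which makes it early; the place on the way, in per cent of the stretch, is a second measure.

And where along the stretch does that bond reach its midway mark? C6-N2 is half changed at 52% of the stretch of the path in which the bonds change. The path runs in one stage.

Back to C6 and N2 once more, on the far side of the saddle point. Once 95% of the stretch of the path in which the bonds change lies behind, the electronic energy at B3LYP-D3(BJ)/def2-SVP in the gas phase has come to 4.8 kcal/mol below the minimum at the reactant end of the path; C6-N2 measures 1.62 Å (bond order 0.94). At 95% of that stretch the path is not yet at its end: the energy there lies 7.8 kcal/mol above the minimum at the product end of the path. For the whole step the calculation has a reaction energy of -12.6 kcal/mol at B3LYP-D3(BJ)/def2-SVP in the gas phase, in electronic energy, between the minima at the two ends of the path.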